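`COc1cc[c:5]([O:7]/[C:6](C(F)(F)F)=[N:3]/C)cc1`

C5-N3 and C5-O7 are the two bonds you have to watch in this reaction: `COc1cc[c:5]([O:7]/[C:6](C(F)(F)F)=[N:3]/C)cc1>>COc1cc[c:5]([N:3](C)[C:6](C(F)(F)F)=[O:7])cc1`. As drawn, from left to right, this step is a Chapman rearrangement.

Start on the left. What is this molecule? It is an imidate. Its central carbon, C6, carries a trifluoromethyl group, a single bond to O7 and a double bond to N3. What sits on those two neighbours of C6? N3 carries a methyl group, and O7 is bonded to C5, a carbon of a benzene ring. C5 has two ring neighbours and no hydrogen, and a methoxy group stands para to it.

Now the right side. What have you got there? An amide, and a trifluoroacetamide to be exact: O7 is the carbonyl oxygen on C6, and N3 is bonded to three carbons, namely the methyl carbon, C6 and the ring carbon C5. How many molecules are there on each side? One on the left and one on the right, both neutral and made of the same atoms, which makes them isomers.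

Which bond is new, and which is gone? C5-N3 forms and C5-O7 breaks: the ring carbon C5 passes from O7 to N3. What happens between O7 and N3 on the other side of the molecule? O7-C6 rises to a double bond and C6-N3 drops to a single bond.

All energies are electronic energies in the gas phase; both levels are run on one set of geometries, from B3LYP-D3(BJ)/def2-SVP; a reaction energy is the difference between the reactant and the product, each at its lowest located minimum. From B3LYP-D3(BJ)/def2-SVP to B3LYP-D3(BJ)/def2-TZVP this step's reaction energy goes from -22.6 kcal/mol to -22.0 kcal/mol: a shift of +0.6 kcal/mol. Within the class, over 151 counted steps, the median shift is +1.0 kcal/mol and eight of ten fall between +0.2 kcal/mol and +1.6 kcal/mol; this step, one of those counted, lies inside that span. Given a further step of the class, add 1.0 kcal/mol to the value at B3LYP-D3(BJ)/def2-SVP, and the result estimates its reaction energy at B3LYP-D3(BJ)/def2-TZVP, allowing 0.8 kcal/mol, that span's farthest reach from its median; such a margin covers the move from one level to the other and says nothing of the error left at the second. This step by the rule: -22.6 kcal/mol plus 1.0 kcal/mol comes to -21.6 kcal/mol, where B3LYP-D3(BJ)/def2-TZVP gives -22.0 kcal/mol, a gap of 0.4 kcal/mol, inside the margin.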